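`C[C:7](=O)[NH:8][CH2:4][NH2:1]`

An acetyl group sits on N8 and a primary amino group on the neighbouring methylene carbon C4 in the reactant of `C[C:7](=O)[NH:8][CH2:4][NH2:1]>>[NH:8]=[CH2:4].C[C:7](=O)[NH2:1]`. This step is classed by the bonds that change in it: a carbon-nitrogen bond forms, two carbon-nitrogen bonds break and a carbon-nitrogen single bond becomes a double bond; the other members are steps that start from one molecule, taken from a public data set and computed anew, that share this pattern. The sorting looks at the changing bonds and at which of them share an atom, at nothing beyond in the molecule; the members hold up to 10 non-hydrogen atoms. The reactant, `C[C:7](=O)[NH:8][CH2:4][NH2:1]`, is a secondary amide with an aminomethyl group on its nitrogen. N8 carries three partners: the carbonyl carbon C7, the methylene carbon C4 and one hydrogen. C7 bears the methyl group and the carbonyl oxygen besides N8. C4 carries two hydrogens and stands between two nitrogens, N8 of the amide and N1 of the amino group, and N1 ends the chain with two hydrogens of its own. Two bonds break: N8-C7, the amide bond, and C4-N1, the link between the methylene carbon and the amino nitrogen. At the saddle point the reacting atoms C7, N8, C4 and N1 form a ring of four atoms. The one molecule ends as two. The new bond C7-N1 carries the acetyl group onto the amino nitrogen and gives acetamide, `C[C:7]([NH2:1])=O`, whose C7 now bears N1 as an amide nitrogen. C4-N8 rises to a double bond in methanimine, `[CH2:4]=[NH:8]`, an imine with a methylene end and one hydrogen on N8. The geometries come from B3LYP-D3(BJ)/def2-SVP; the barriers, electronic energies in the gas phase, count from the minimum at the reactant end of the path. This step's barrier is 70.3 kcal/mol at M06-2X/def2-TZVP and 69.2 kcal/mol at ωB97M-V/def2-TZVP: it moves by -1.1 kcal/mol. For that change the class's median is -1.2 kcal/mol over 162 steps computed alike; eight of ten lie between -1.9 kcal/mol and -0.5 kcal/mol; this step lies inside that span. Add the class's median to a barrier at M06-2X/def2-TZVP: in eight of ten or more of these steps the sum lay within 0.7 kcal/mol of the barrier at ωB97M-V/def2-TZVP; on a next step of the class allow for as much. Left as it stands, this step's 70.3 kcal/mol at M06-2X/def2-TZVP lies 1.1 kcal/mol from its barrier at ωB97M-V/def2-TZVP; the class's median added gives a sum of 69.1 kcal/mol, 0.1 kcal/mol away: within the allowance. This step is itself among the 162 steps counted.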